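Let us put the reactant on the board, `N#CC/[CH:8]=[CH:5]/[CH2:4][O:9][CH:7]=[CH2:2]`, and read it from left to right. A cyano group sits on a methylene, and that methylene hangs on C8. C8 is joined by a double bond to C5, C5 carries the methylene C4, and C4 is bonded to the ether oxygen O9. On the other side of O9 we have the vinyl group, C7 and then the terminal methylene C2. The cyano group itself is one saturated carbon away from the reacting atoms.

The product is `N#CC[C@H:8]([CH2:2][CH:7]=[O:9])[CH:5]=[CH2:4]`. Comparing the two drawings, C2-C8 forms and O9-C4 breaks. C7-O9 rises to a double bond and gives the aldehyde, and C4-C5 rises to a double bond and gives the terminal vinyl group. C2-C7 drops to a single bond, and C5-C8 drops to a single bond. At the transition state the reacting atoms form a ring of six atoms, and the shape on this path is boat.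

What would one say from the structures alone? The forecaster reasoned that six electrons shift around the ring in a single pericyclic event, so the path should run without an intermediate. It thought that the boat arrangement should cost something against the chair, and it expected the barrier to lie above that of an unsubstituted parent for this reason. The forecaster judged that the cyanomethyl group, not being conjugated with the reacting atoms, should matter little. The forecaster argued that the carbon-oxygen bond is the weaker partner and would loosen while the new carbon-carbon bond was still long. With some energy released overall, it expected the transition state to sit in the middle of the path.

Now we walk the path, and we need our conventions: the level is B3LYP-D3(BJ)/def2-SVP in the gas phase and the energies are given in electronic energy, unless something else is named; a barrier is counted from the minimum at the reactant end of the path. Also, the charges are IAO charges and the bond orders are of Wiberg's kind, in the IAO basis.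

We stop on the way up and look at the two sigma bonds side by side: at 23% of the stretch of the path in which the bonds change the electronic energy at B3LYP-D3(BJ)/def2-SVP in the gas phase is 26.8 kcal/mol above the minimum at the reactant end of the path, with C2-C8 at 2.57 Å (bond order 0.11), O9-C4 at 1.74 Å (0.66).

Where does the top come? The calculation places the summit as a 31.5 kcal/mol barrier in electronic energy above the minimum at the reactant end of the path at B3LYP-D3(BJ)/def2-SVP in the gas phase. Beside it, on the same geometries, stands a 37.5 kcal/mol barrier in electronic energy above the minimum at the reactant end of the path at ωB97M-V/def2-TZVP//B3LYP-D3(BJ)/def2-SVP in the gas phase. On the height, the blind forecast of 33.0 kcal/mol for the barrier in electronic energy above the minimum at the reactant end of the path at B3LYP-D3(BJ)/def2-SVP in the gas phase was 1.5 kcal/mol too high, which counts as a hit. As for its place on the path, the transition state comes at 42% of the stretch of the path in which the bonds change. The blind forecast that the transition state would be central holds: judged by how far the bond changes have come, the transition state is central.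

Past the top we look at the same pair of bonds again, now on the product side: at 76% of the stretch of the path in which the bonds change the electronic energy at B3LYP-D3(BJ)/def2-SVP in the gas phase is 19.1 kcal/mol above the minimum at the reactant end of the path, with C2-C8 at 2.01 Å (bond order 0.72), O9-C4 at 2.28 Å (0.09).

Do the two sigma bonds change as a pair or in sequence? For the ether bond, O9-C4 reaches half of its change at 36% of the stretch of the path in which the bonds change, and for the new bond, C2-C8 reaches half of its change at 57% of that stretch. Regarding the sequence: the blind forecast that O9-C4 would change before C2-C8 along the path holds: along the path O9-C4 changes before C2-C8.

What remains is the profile as a whole, and here the forecast that the path would run in one stage holds: the path runs in one stage.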